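Bonds to track across `Brc1ccc([C@H:5]2[CH:3]=[CH:2][CH2:8][N:9]=[N:4]2)cc1>>Brc1ccc(/[CH:5]=[CH:3]\[CH:2]=[CH2:8])cc1.[N:9]#[N:4]`: C5-N4 breaks, C8-N9 breaks, and no bond forms between atoms that were apart. The step drawn here, read from left to right, is a retro-Diels-Alder loss of dinitrogen from a 3,6-dihydropyridazine to a diene.

Now the pieces, for my own later use. The reactant, `Brc1ccc([C@H]2C=CCN=N2)cc1`, is a six-membered ring holding two adjacent nitrogens, one carbon-carbon double bond and two saturated carbons. Going round it with the labels, `Brc1ccc([C@H:5]2[CH:3]=[CH:2][CH2:8][N:9]=[N:4]2)cc1`: C5 is joined to N4 and to C3, C3 is double-bonded to C2, C2 is joined to C8, C8 is joined to N9, and N9 is double-bonded to N4, which closes back onto C5. The two saturated carbons are C5 and C8, and each of them holds one of the two nitrogens by a single bond. Those two single bonds are exactly the ones on the breaking list.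

What sits on the reacting atoms? C5 carries one hydrogen and a bromophenyl group, with the bromine para to the aryl carbon attached to C5. C5 is also the stereocentre of the reactant, drawn with one defined configuration. C8 is a plain methylene, with two hydrogens and no substituent. C3 and C2 carry one hydrogen each. N4 and N9 carry nothing outside the ring. The two carbon ends of the breaking bonds are therefore different as drawn: aryl on C5, hydrogens alone on C8. The bromophenyl ring itself has no bond on the list of changes.

Products: the diene `[CH2:8]=[CH:2]/[CH:3]=[CH:5]\c1ccc(Br)cc1` and dinitrogen `[N:9]#[N:4]`, so one molecule goes to two. The four carbons C5, C3, C2 and C8 stay connected as an open chain, and N9 and N4 leave as the dinitrogen. The bonding inside that chain gets rearranged. C5-C3 rises to a double bond. C2-C8 rises to a double bond. C3-C2 drops to a single bond. N9-N4 rises to a triple bond. That makes six bonds on the list, two breaking and four changing order. In the diene, C5 is an alkene carbon with its hydrogen and the bromophenyl group, no longer a stereocentre, and C8 is the terminal methylene. Across C5-C3 the diene is drawn with the aryl group and C2 cis.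

At B3LYP-D3(BJ)/def2-SVP in the gas phase: electronic energies, counted from the minimum at the reactant end of the path; a bond's progress is the share made of its change in Wiberg bond order between the path's two ends. The barrier comes to 8.5 kcal/mol, the reaction energy to -33.5 kcal/mol. The saddle point in numbers: C5-N4 1.96 Å (bond order 0.50) and C8-N9 1.71 Å (bond order 0.67). There the two breaking bonds have come 37% of their way on the mean; in its class, 274 steps computed alike, the median is 38% and eight of ten lie between 35% and 41%: this step lies inside that span. Up to a reaction energy of -31.5 kcal/mol, their median, these steps make up the more downhill half, with saddle points at a median of 38%; the other half at 39%: within a point of each other: in this class the two halves do not part; this step is of the more downhill half. From class to class: of the 87 classes computed alike, the third whose median reaction energies are the most downhill (-107.9 kcal/mol to -31.5 kcal/mol) has its classes' saddle points at a median of 27%, the middle third 39%, the third at the uphill end (-9.5 kcal/mol to +39.7 kcal/mol) 51%; this step's class, at -31.5 kcal/mol, is of the first third; for related steps textbooks know this direction, the more downhill the earlier the saddle point, as the Hammond postulate. On a next step of this step's class allow for 3 points to either side of the class's median: eight of ten or more of its steps lie within that.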